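On seeing `N[CH2:6][CH:8](O)[CH:5]=O` drawn next to `N/[CH:6]=[CH:8]\O` and `[CH2:5]=O`, the forecaster thought of a hydrogen shift tied to the cutting of a carbon-carbon bond. The drawn structures say what has to happen. H6 sits on C6, the carbon that carries the amino group. C8 carries the hydroxyl group and is joined to the aldehyde carbon C5. In the labelled reaction `N[CH2:6][CH:8](O)[CH:5]=O>>N/[CH:6]=[CH:8]\O.O=[CH2:5]` the bond C6-H6 breaks, C5-H6 forms and C8-C5 breaks. C5 leaves with H6 as the small aldehyde, and C6 and C8 stay behind as the two ends of a double bond. The reacting atoms C6, H6, C5 and C8 close a ring of four atoms at the transition state.

The forecaster reasoned that a four-centre arrangement of this kind would be costly in energy. It reasoned that the hydrogen would have to bridge two carbons with only one atom between them, and that the bond to the departing aldehyde would have to give way in the same motion. The forecaster thought that the amino group on C6 and the hydroxyl group on C8 would help the growing double bond somewhat. It thought as well that the carbonyl group would let C5 take up a hydrogen of hydride kind. Even so, the barrier was expected to lie above those of pericyclic steps that run through roomier rings. For the geometry, the forecaster pictured the hydrogen roughly midway in its transfer, with C6-H6 expected to be stretched. The bond C8-C5 was expected to be clearly elongated but still short of complete cleavage. The forecaster judged that the energies of the two sides would lie close to each other or tilt mildly toward the starting material, so the saddle point was expected in the middle of the path.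

Now to what the calculation gives, starting with the hydrogen. In the starting aldehyde the optimised structure has a C6-H6 distance of 1.10 Å at the reactant end of the path. At the saddle point it shows a C6-H6 distance of 1.66 Å at the transition state. For this bond to hydrogen, the forecast of 1.45 Å for C6-H6 is 0.21 Å shorter than the calculated value. On the receiving side the same structure has a C5-H6 distance of 1.30 Å, to be set against a C5-H6 distance of 1.11 Å at the product end of the path.

The carbon-carbon bond is the next thing to look at. It starts from a C8-C5 distance of 1.51 Å at the reactant end of the path, and the saddle point has a C8-C5 distance of 1.59 Å at the transition state. The forecast of 2.15 Å for C8-C5 is 0.56 Å longer than the calculated value.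

The motion that carries the molecule over the top can be read from the vibration of the saddle point, which has a single imaginary frequency of 905i cm-1. Within that mode, of the stretching of the three forming and breaking bonds in the imaginary mode, C6-H6 makes up 68%, and of the stretching of the three forming and breaking bonds in the imaginary mode, C8-C5 makes up 1%.

How far has each bond come by then? A word on the measure: bond orders are Wiberg bond orders in the IAO basis and charges are IAO charges, at B3LYP-D3(BJ)/def2-SVP. By that measure C6-H6 has covered 72% of the way to its product bond order at the transition state, and C5-H6 has covered 65% of the way to its product bond order. For the carbon-carbon bond, C8-C5 has covered 13% of the way to its product bond order. Followed from end to end, along the path C6-H6 changes before C8-C5, and the path runs in one stage. Over all three bonds, the three forming and breaking bonds have made 50% of their change in bond order on average at the transition state. As to where the saddle point sits, the blind forecast that the transition state would be central holds: the saddle point is central.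

That leaves the energies, and a convention comes with them: unless something else is named, an energy here is an electronic energy at ωB97M-V/def2-TZVP on geometries from B3LYP-D3(BJ)/def2-SVP in the gas phase, and a barrier is counted from the minimum at the reactant end of the path. From the aldehyde to the two fragments the computed path has a reaction energy in electronic energy between the minima at the two ends of the path at ωB97M-V/def2-TZVP//B3LYP-D3(BJ)/def2-SVP in the gas phase that comes to 25.0 kcal/mol. At this level, the step is further uphill than the near balance or mild tilt that the forecaster expected. The climb to the saddle point comes out as a barrier in electronic energy above the minimum at the reactant end of the path at ωB97M-V/def2-TZVP//B3LYP-D3(BJ)/def2-SVP in the gas phase that comes to 55.1 kcal/mol. On this height, the blind forecast of 62.0 kcal/mol for the barrier in electronic energy above the minimum at the reactant end of the path at ωB97M-V/def2-TZVP//B3LYP-D3(BJ)/def2-SVP in the gas phase lies 6.9 kcal/mol over the calculated value.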